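In the carbodiimide `C[N:6]=[C:7]=[N:9]c1ccc(Cl)cc1`, a methyl group sits on N6 and a chlorophenyl ring on N9, and C7 is the central carbon between these two nitrogens. In the carboxylic acid `C[C:1](=[O:3])[OH:4]`, a methyl group sits on C1; O3 is the doubly bonded oxygen of the carboxyl group and O4 is the hydroxyl oxygen, which bears H4. The step as drawn is `C[N:6]=[C:7]=[N:9]c1ccc(Cl)cc1.C[C:1](=[O:3])[OH:4]>>C/[N:6]=[C:7](/[NH:9]c1ccc(Cl)cc1)[O:3][C:1](C)=[O:4]`.

The step drawn here, read from left to right, is an addition of a carboxylic acid to a carbodiimide over a ring of six, giving the O-acylisourea.

Which bonds are new on the product side? There are two. N9-H4 forms, and the nitrogen that takes the hydrogen is the one with the chlorophenyl ring; N6, with its methyl group, takes none. C7-O3 forms as well, and this is the bond that links the two molecules.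

Which bond is gone? One bond breaks, O4-H4, and the oxygen that loses the hydrogen is a different one from the oxygen that bonds to C7.

What becomes of the drawn double bonds? N9-C7 drops to a single bond. O3-C1 drops to a single bond too, while C1-O4 rises to a double bond, and the two oxygens of the acid have exchanged their roles.

What sits at the reacting atoms in the product `C/[N:6]=[C:7](/[NH:9]c1ccc(Cl)cc1)[O:3][C:1](C)=[O:4]`? N9 bears the chlorophenyl ring and the former H4, and O3 stands between C7 and the acyl carbon C1. Neither side carries a formal charge.

Each reaction energy is the difference between the separate, relaxed molecules of the two sides: what the product side has, less what the reactant side has; in this class two molecules become one; a single level serves throughout, B3LYP-D3(BJ)/def2-SVP in the gas phase, for geometries and harmonic frequencies too; each species counts as an ideal gas at 1 atm, 298.15 K; what is called the entropy term is minus the temperature times the change of entropy: plus where entropy is lost, minus where it is gained.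

The correction of this step is +15.4 kcal/mol: its reaction energy is -19.6 kcal/mol in electronic energy and -4.2 kcal/mol in free energy.

+13.4 kcal/mol is the entropy term by itself: two freely moving molecules have become one, which trades translation and rotation for vibration; zero-point energy and thermal enthalpy make up the other +2.0 kcal/mol of the correction.

Taking every class together, over 30,148 computed steps in which two molecules become one, none larger than 28 non-hydrogen atoms, the median correction is +18.1 kcal/mol, four in five from +16.0 kcal/mol to +19.8 kcal/mol; where no class is known, the rule by the count of molecules serves: add 18.1 kcal/mol to the electronic reaction energy and keep a margin of 2.1 kcal/mol. That margin comes from the classes counted, most of them cycloadditions, and does not hold for every class: many steps that join two molecules add only about 15 kcal/mol.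

The 71 steps counted for this class have their median correction at +15.3 kcal/mol, and four in five of the corrections lie between +14.6 kcal/mol and +16.4 kcal/mol; the step told here stands inside that range.

The reaction energy in free energy of a further step of this class is estimated as its electronic reaction energy plus 15.3 kcal/mol, the margin being 1.1 kcal/mol, that range's farthest reach from its median, which covers at least four in five of the counted steps; a margin here is on the correction alone, not on the reaction energy's own accuracy.

For this step the count of molecules alone leads to -1.5 kcal/mol, the calculation to -4.2 kcal/mol: a gap of 2.7 kcal/mol, outside the count's margin of 2.1 kcal/mol.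

The class's rule yields -19.6 kcal/mol plus 15.3 kcal/mol, that is -4.3 kcal/mol, and leaves 0.1 kcal/mol to the computed -4.2 kcal/mol: inside the class's margin of 1.1 kcal/mol; on this step the class's rule is the closer of the two.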